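`N#Cc1ccc([C:2]#[N+:9][S-:5])cc1.C[C:3]#[C:8]Br`

C2-C8 and S5-C3 are the two bonds you have to make in `N#Cc1ccc([C:2]#[N+:9][S-:5])cc1.C[C:3]#[C:8]Br>>C[c:3]1[s:5][n:9][c:2](-c2ccc(C#N)cc2)[c:8]1Br`, and no bond has to break outright. What do you start from? Take the left-hand partner, `N#Cc1ccc([C:2]#[N+:9][S-:5])cc1`, a nitrile sulfide. C2 is triple-bonded to N9, N9 carries the formal positive charge, and S5, at the end of the chain, carries the formal negative charge. C2 also bears a benzene ring, and a cyano group stands on the far side of that ring. And the other partner? `C[C:3]#[C:8]Br` is a short alkyne: C3 carries the methyl group, C8 carries the bromine, and a triple bond joins the two carbons.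

Which end meets which? Read it off the product, `C[c:3]1[s:5][n:9][c:2](-c2ccc(C#N)cc2)[c:8]1Br`. There C2 is bonded to C8, the carbon with the bromine, and S5 is bonded to C3, the carbon with the methyl group. The two ends of the chain each take one alkyne carbon, so a five-membered ring closes. Walk around it with your finger: C3, S5, N9, C2, C8, and back to C3. What becomes of the two triple bonds? C2-N9 and C8-C3 are both ring bonds in the product as drawn. The formal charges on N9 and S5 are gone from the drawing as well. Each substituent stays on its atom: the bromine on C8, the methyl group on C3, the benzene ring on C2. So all the bond changes lie among the five ring atoms. How high is the barrier to making C2-C8 and S5-C3?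

Energies are electronic, at B3LYP-D3(BJ)/def2-SVP; the barrier is counted from the complex of the two partners; each number in a solvent rests on single points at the gas-phase geometries and is set against the gas phase; 0.5 kcal/mol or less counts as about the same. For this step the calculation finds a barrier of 17.1 kcal/mol in the gas phase. In the conductor-like model acetonitrile raises the barrier by 1.1 kcal/mol and toluene raises it by 0.5 kcal/mol: the second counts as about the same as in the gas phase. The cyano group stands para to C2 on the benzene ring. In SMD acetonitrile raises the barrier by 1.0 kcal/mol and toluene raises it by 0.5 kcal/mol: the second counts as about the same as in the gas phase. The conductor-like model and SMD lie within 0.5 kcal/mol of each other in the barrier, for each solvent. Charges are IAO charges. The labelled atoms are the carbon C2, the nitrogen N9 and the sulfur S5 of the chain and the alkyne carbons C3 and C8; at them C2-C8 and S5-C3 form, while C2-N9 and C8-C3 are triple bonds as drawn on the left and ring bonds as drawn on the right. Signs aside, the labelled atoms bear about as much charge at the transition state as at the reactant end of the path. Take 100 steps computed alike whose labelled atoms bear about as much charge, signs aside, at the transition state: acetonitrile in the conductor-like model lowers the barrier in 46 of them, leaves it about the same in 36 and raises it in 18; this step is among the 18 with the higher barrier; in SMD acetonitrile raises this step's barrier.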